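The groups around the reacting atoms can be read straight off the drawing: `N#CC[N:2]=[N+:3]=[N-:5].CCOC(=O)[CH:8]=[C:7](C)C>>CCOC(=O)[C@H:8]1[N:2](CC#N)[N:3]=[N:5][C:7]1(C)C`. N2 carries a cyanomethyl group, and N5 is the bare end of the azide, with N3 between them. On the alkene, C8 bears one hydrogen and the ethyl ester group, while C7 bears two methyl groups.

The step drawn here, read from left to right, is a 1,3-dipolar cycloaddition of an azide to an alkene. Partner A is `N#CC[N:2]=[N+:3]=[N-:5]`, which bears N2, N3 and N5, and partner B is `CCOC(=O)[CH:8]=[C:7](C)C`, which bears C7 and C8. Two bonds form, N2-C8 and N5-C7. They close a five-membered ring made of N2, N3, N5, C7 and C8. C8-C7 drops to a single bond, and so does N2-N3. In the drawn product N3 and N5 stay joined by a double bond, the ester stays on C8, the cyanomethyl group stays on N2 and both methyl groups stay on C7.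

The forecaster reasoned that the ester would make C7 the natural target for N5. It reasoned that the two methyl groups on C7 would blunt that effect and would also stand in the way of N5. C8 should be easier for N2 to reach, with only a hydrogen and the ester on that carbon. The forecaster judged that the methyl groups would decide the matter. It concluded that N2-C8 would be further along than N5-C7 at the transition state, and that N5-C7 would be clearly the longer of the two. A C7 with two methyl groups should also make the barrier harder to pass.

The structure that links the two sides carries a single imaginary frequency of 376i cm-1. The optimised geometry has 2.15 Å for N2-C8 and 2.05 Å for N5-C7 at the transition state. The forecast of 2.15 Å for N2-C8 proved exactly right, which counts as a hit. For the other forming bond, the forecast of 2.32 Å for N5-C7 proved 0.27 Å too long.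

To put a figure on progress, charges are IAO charges and bond orders are Wiberg bond orders in the IAO basis, at B3LYP-D3(BJ)/def2-SVP. The calculation reports an N2-C8 bond order of 0.33 at the transition state and an N5-C7 bond order of 0.40. How far has each new bond come? N2-C8 has made 34% of its change in bond order, and N5-C7 has made 42% of its change in bond order. The blind forecast that N2-C8 would be further along than N5-C7 at the transition state has the numbers leaning against it: they put N5-C7 ahead, though not by enough on every measure for a firm call. Among the drawn double bonds, the structure shows a C8-C7 bond order of 1.40 at the transition state and an N2-N3 bond order of 1.39. The path runs in one stage, and the transition state is early.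

Which partner gives electrons? Partner B has given up 0.06 e of charge at the transition state, and partner A has taken up 0.06 e of charge at the transition state. On the orbital side, the gap from the HOMO of partner A to the LUMO of partner B at B3LYP-D3(BJ)/def2-SVP, 6.8 eV, is larger than the gap from the HOMO of partner B to the LUMO of partner A at B3LYP-D3(BJ)/def2-SVP, 5.6 eV.

How high is the climb? For the energies, unless something else is named, an energy here is an electronic energy at ωB97M-V/def2-TZVP on geometries from B3LYP-D3(BJ)/def2-SVP in the gas phase and a barrier is counted from the complex of the two partners. With the saddle point and the minima on both sides kept as optimised at B3LYP-D3(BJ)/def2-SVP, the barrier in electronic energy above the complex of the two partners in the gas phase comes to 24.2 kcal/mol at B3LYP-D3(BJ)/def2-SVP, 26.5 kcal/mol at M06-2X/6-311+G(d,p), 29.0 kcal/mol at M06-2X/def2-TZVP, 25.1 kcal/mol at PBE0-D3(BJ)/def2-TZVP and 27.2 kcal/mol at ωB97M-V/def2-TZVP. The blind forecast of 25.0 kcal/mol for the barrier in electronic energy above the complex of the two partners at ωB97M-V/def2-TZVP//B3LYP-D3(BJ)/def2-SVP in the gas phase proved 2.2 kcal/mol too low. The step closes with a reaction energy that comes to -25.0 kcal/mol between the minima at the two ends of the path, in electronic energy at ωB97M-V/def2-TZVP//B3LYP-D3(BJ)/def2-SVP in the gas phase.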